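`C[C@@H:6]1[C:1](=O)[CH:2]=[C:4]1c1ncco1>>C/[CH:6]=[C:4](/c1ncco1)[CH:2]=[C:1]=O`

`C[C@@H:6]1[C:1](=O)[CH:2]=[C:4]1c1c(F)c(F)c(F)c(F)c1F>>C/[CH:6]=[C:4](/c1c(F)c(F)c(F)c(F)c1F)[CH:2]=[C:1]=O`

The pair shown is made of two reactions of a single class: from left to right as drawn, an electrocyclic ring opening of a cyclobutenone to a vinylketene each time.

The oxazol-2-yl member and the pentafluorophenyl member share the same four reacting carbons, C1, C2, C4 and C6. On the left-hand side of each reaction, these carbons make up a four-membered ring. C1 is the ring carbonyl carbon, C2 and C4 are joined by the ring double bond, and C6 is a stereocentre carrying a methyl group and a hydrogen. On the right-hand side, the ring is gone and an open chain stands in its place, running from the methyl group through C6, C4 and C2 to C1.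

In both members, C1-C6 breaks. C1-C2 rises to a double bond, C4-C6 rises to a double bond, and C2-C4 drops to a single bond. C1 thus carries two double bonds on the right-hand side, one to C2 and one to oxygen, which is the ketene unit of the product. C6 has ceased to be a stereocentre.

The one group changed from member to member is the group on C4. In the oxazol-2-yl member it is a five-membered ring holding one oxygen and one nitrogen, bonded to C4 through the carbon between those two atoms. In the pentafluorophenyl member it is a six-membered carbon ring with five fluorines, bonded to C4 through its one carbon that bears no fluorine. On both sides of each reaction, the group stands directly on C4, an atom whose bonds change. It is next to C2 and C6, and C1 lies further off.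

Both reaction energies are defined alike: the difference between the reactant and the product, each at its lowest located minimum, with the left-hand side subtracted; reaction energies are ranked with their signs, the more negative being the lower, and not ranked at 1.0 kcal/mol or less apart; the reaction energies compared are electronic ones, for the gas phase; at neither level is a structure relaxed again: reactants and products stand as optimised at B3LYP-D3(BJ)/def2-SVP.

The oxazol-2-yl member has a reaction energy of -3.2 kcal/mol at B3LYP-D3(BJ)/def2-SVP, the pentafluorophenyl member one of 0.5 kcal/mol; the two differ by 3.7 kcal/mol, with the oxazol-2-yl member the lower.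

The oxazol-2-yl member's reaction energy at ωB97M-V/def2-TZVP amounts to -1.4 kcal/mol, the pentafluorophenyl member's to 1.3 kcal/mol, so that the oxazol-2-yl member lies 2.7 kcal/mol lower.

The pentafluorophenyl member's reaction energy less the oxazol-2-yl member's equals the energy of an exchange on paper, in which the pentafluorophenyl member's reaction runs forwards and the oxazol-2-yl member's backwards.

Putting ωB97M-V/def2-TZVP in place of B3LYP-D3(BJ)/def2-SVP shifts the oxazol-2-yl member's reaction energy by +1.8 kcal/mol and the pentafluorophenyl member's by +0.8 kcal/mol; the difference reads +3.7 kcal/mol at B3LYP-D3(BJ)/def2-SVP and +2.7 kcal/mol at ωB97M-V/def2-TZVP and so changes by 1.0 kcal/mol.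

For this class the count runs over 350 pairs, which draw on 307 reactions: signs aside, the median is 2.2 kcal/mol for a reaction energy's shift and 0.8 kcal/mol for a difference's change, and 1.4 kcal/mol bounds the change in eight pairs out of ten; ranking is possible at B3LYP-D3(BJ)/def2-SVP for 259 pairs: at ωB97M-V/def2-TZVP the ranking comes out the same in 214, opposite in none, too close to call in 45; this pair is part of that count.

For a pair of the class that was not counted, the difference at B3LYP-D3(BJ)/def2-SVP serves as the estimate at ωB97M-V/def2-TZVP, to within 1.4 kcal/mol eight times out of ten; the lower member stays the lower in 214 of 259 pairs that can be ranked; one reaction energy alone shifts by 2.2 kcal/mol in the median, at least double the 0.8 kcal/mol of a difference; the 1.4 kcal/mol reflects how the differences scatter, not how accurate either level is.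

Carried over unchanged, this pair's difference would be off by 1.0 kcal/mol, within the 1.4 kcal/mol allowed; and the oxazol-2-yl member keeps the lower reaction energy from B3LYP-D3(BJ)/def2-SVP to ωB97M-V/def2-TZVP.

How often such an estimate holds was counted on some computed cases of the class; for further cases it may hold less often.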